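How much of the barrier of this elimination hangs on a cyano group that touches none of the reacting atoms?

Here is the cyanomethyl member as drawn: `C[CH2:4][C@H:1](CCC#N)[N+:5](C)(C)[O-:9]>>C/[CH:4]=[CH:1]\CCC#N.C[N:5](C)[OH:9]`. Read it from the oxygen. O9 carries the negative charge, N5 the positive one, and N5 sits on C1. C4 is the neighbour of C1 and holds H4. What has to happen? H4 passes to O9: H4-O9 forms and H4-C4 breaks. C1-N5 breaks as well, and C4-C1 rises to a double bond. The products are `C/C=C\CCC#N` and `CN(C)O`.

The ethyl member starts from `CCC[C@H:1]([CH2:4]C)[N+:5](C)(C)[O-:9]`. Which atoms do you watch there? C1, C4, N5, O9 and H4, the same as before. In both members C1 carries a methylene, and that methylene carries the group that varies: cyanomethyl in one, ethyl in the other. Where does the change sit, then? Further off: on no reacting atom, and on no neighbour of one.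

You now have three questions. Does a change out there reach the barrier? Does it reach the bonds at the transition state? And does it reach the end of the step?

The setting, unless another is named: electronic energy, ωB97M-V/def2-TZVP//B3LYP-D3(BJ)/def2-SVP, the gas phase, with a barrier measured from the reactant at its lowest located minimum. Now the barrier. In the calculation, going from the cyanomethyl member to the ethyl member lowers the barrier in electronic energy above the reactant at its lowest located minimum at ωB97M-V/def2-TZVP//B3LYP-D3(BJ)/def2-SVP in the gas phase by 3.0 kcal/mol, from 29.6 kcal/mol to 26.6 kcal/mol.

Next, look inside each transition state. By bond order is meant the Wiberg bond order in the IAO basis, at B3LYP-D3(BJ)/def2-SVP. C1 is the carbon that carries the methylene. The bond to ask about next is C1-N5, and then the two bonds to H4. How far has C1-N5 broken in each member? How far have H4-C4 and H4-O9 come?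

Take the two bonds to the hydrogen member by member. For the cyanomethyl group, H4-C4 and H4-O9 are about equally far along at the transition state of the cyanomethyl member. Turn to the ethyl group, and H4-C4 and H4-O9 are about equally far along at the transition state of the ethyl member.

What do you see when you set the two side by side? The two members are about the same in the mean share of their change in bond order that the three forming and breaking bonds have made, the share of its change in bond order that H4-O9 has made, the share of its change in bond order that H4-C4 has made, the share of its change in bond order that C1-N5 has made and the synchronicity, all at the transition state. And where on the path does the saddle point stand? The transition state is central in both members.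

Now the far end of the path. Where does each step finish? The reaction energy in electronic energy between the separate, relaxed molecules of the two sides at ωB97M-V/def2-TZVP//B3LYP-D3(BJ)/def2-SVP in the gas phase for the ethyl member, 4.0 kcal/mol, is lower than that for the cyanomethyl member, 5.8 kcal/mol.

Last, hold the barriers you have just seen against one more pair: the barrier in electronic energy above the reactant at its lowest located minimum at B3LYP-D3(BJ)/def2-SVP in the gas phase for the cyanomethyl member, 18.4 kcal/mol, is higher than that for the ethyl member, 16.7 kcal/mol.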